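`C=[C:6]=[CH:9][C:4](O)=[N+:2]=[C-:8]C`

Look at the bonds that have to change, and take them by their labels. C8-C6 forms. C6-C9 drops to a single bond. C4-C9 rises to a double bond. C4-N2 drops to a single bond. That is the whole list, and you can read it off the two drawings yourself.

The starting material is `C=[C:6]=[CH:9][C:4](O)=[N+:2]=[C-:8]C`. Where do the labelled atoms sit? C8 is the carbon with the formal negative charge, and it carries a methyl group. Its neighbour N2 has the formal positive charge. N2 is joined to C4, which bears the hydroxyl group. C4 is joined to C9, and C9 to C6, the middle carbon of the allene unit. So the chain runs C8, N2, C4, C9, C6, and its two ends are the atoms of the new bond.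

What comes out? The product is `C=[C:6]1[C:8](C)=[N:2][C:4](O)=[CH:9]1`, a ring of five atoms as drawn, with no formal charges left. The methylene end of the former allene stays outside that ring on C6. At the saddle point the reacting atoms form a ring of five atoms as well.

Now you need energies, and before that a convention. For everything I say from here on, the level is B3LYP-D3(BJ)/def2-SVP in the gas phase and the energies are given in electronic energy, unless something else is named; a barrier is counted from the minimum at the reactant end of the path.

How high is the climb from the open chain to the saddle point? How much is set free once the ring has closed? And how much do these values move when the same structures are handed to another level? For the step at the geometry's own level the calculation finds a barrier of 4.9 kcal/mol in electronic energy above the minimum at the reactant end of the path at B3LYP-D3(BJ)/def2-SVP in the gas phase. Across the step it comes to a -66.3 kcal/mol reaction energy in electronic energy between the minima at the two ends of the path at B3LYP-D3(BJ)/def2-SVP in the gas phase.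

Keep in mind what the other values are. The saddle point and both minima were optimised once, and every other level is a single point on those geometries.

Take the closest name in the series. There you get a barrier of 6.3 kcal/mol in electronic energy above the minimum at the reactant end of the path at B3LYP/def2-SVP//B3LYP-D3(BJ)/def2-SVP in the gas phase. Which way does that go? Here in electronic energy in the gas phase, the change from B3LYP-D3(BJ)/def2-SVP to B3LYP/def2-SVP//B3LYP-D3(BJ)/def2-SVP raises the barrier, counted from the minimum at the reactant end of the path, by 1.5 kcal/mol. The ring closure has a -64.3 kcal/mol reaction energy in electronic energy between the minima at the two ends of the path at B3LYP/def2-SVP//B3LYP-D3(BJ)/def2-SVP in the gas phase.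

Next comes a level with a different name in both parts. It yields a barrier of 5.7 kcal/mol in electronic energy above the minimum at the reactant end of the path at M06-2X/def2-TZVP//B3LYP-D3(BJ)/def2-SVP in the gas phase. Against the starting value, in electronic energy in the gas phase, the change from B3LYP-D3(BJ)/def2-SVP to M06-2X/def2-TZVP//B3LYP-D3(BJ)/def2-SVP moves the barrier, counted from the minimum at the reactant end of the path, by 0.9 kcal/mol, which counts as about the same. For the closure you read a -68.9 kcal/mol reaction energy in electronic energy between the minima at the two ends of the path at M06-2X/def2-TZVP//B3LYP-D3(BJ)/def2-SVP in the gas phase.

One level remains. Its answer is a barrier of 3.6 kcal/mol in electronic energy above the minimum at the reactant end of the path at ωB97M-V/def2-TZVP//B3LYP-D3(BJ)/def2-SVP in the gas phase. With it goes a -71.3 kcal/mol reaction energy in electronic energy between the minima at the two ends of the path at ωB97M-V/def2-TZVP//B3LYP-D3(BJ)/def2-SVP in the gas phase. And the shift? Once again in electronic energy in the gas phase, the change from B3LYP-D3(BJ)/def2-SVP to ωB97M-V/def2-TZVP//B3LYP-D3(BJ)/def2-SVP lowers the barrier, counted from the minimum at the reactant end of the path, by 1.2 kcal/mol.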